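`C=[CH:4][C:3](C)(C)[C:6](=O)[NH2:1]`

This case can best be approached from the atoms around the reacting centre. C3 is a quaternary carbon: it bears two methyl groups, the vinyl group through C4, and the carbonyl carbon C6. C6 in turn carries the carbonyl oxygen and the amino nitrogen N1, so the reactant is a primary amide. The reaction as drawn is `C=[CH:4][C:3](C)(C)[C:6](=O)[NH2:1]>>C[C:3](C)=[C:6]=O.C=[CH:4][NH2:1]`. One starting molecule gives two fragments, the ketene `C[C:3](C)=[C:6]=O` and the enamine `C=[CH:4][NH2:1]`. Comparing the two sides, N1-C4 forms, C3-C4 breaks and C6-N1 breaks, while C3-C6 rises to a double bond. The carbonyl oxygen stays on C6 on both sides, and the two methyl groups stay on C3. N1 is bonded to C6, C6 to C3 and C3 to C4, so N1 and C4 stand at the two ends of a chain of four atoms, and the new bond closes that chain. The reacting atoms form a ring of four atoms at the transition state.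

The forecaster reasoned that a four-centre arrangement would lack the orbital relief of a larger cyclic array. Such an exchange should cost more than a concerted fragmentation through a larger array. The two methyl groups on C3 and the vinyl group attached through C4 were expected to soften that cost a little. The forecaster thought C3-C4 would be the weakest bond and would stretch first. It reasoned that C3 would begin to flatten toward the ketene geometry as that bond gave way. The amide bond C6-N1 was expected to give way last. The forecaster argued that N1-C4 would form only once C4 had largely left C3. Such a path should run in two stages, with the single transition state as a gateway to the second. The forecaster expected that transition state to be central because the heavy structural change would be spread on both sides of it.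

The account now turns to the calculation. What follows is electronic energy at B3LYP-D3(BJ)/def2-SVP in the gas phase wherever nothing else is named, with each barrier counted from the minimum at the reactant end of the path. Bond orders are Wiberg bond orders in the IAO basis and charges are IAO charges. The opening question is where the transition state lies. Three bonds are to be watched in the ring of four atoms: N1-C4, which forms, and C3-C4 and C6-N1, which break. The first place to read all three at once is this one. 24% into the stretch of the path in which the bonds change, the electronic energy at B3LYP-D3(BJ)/def2-SVP in the gas phase stands at 75.2 kcal/mol above the minimum at the reactant end of the path; N1-C4 is 1.82 Å long (bond order 0.36), C3-C4 is 1.70 Å long (0.85), C6-N1 is 1.49 Å long (0.91).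

Where on the path does the energy maximum come, and what do the three bonds look like there? The transition state comes at 39% of the stretch of the path in which the bonds change. 39% into the stretch of the path in which the bonds change, the electronic energy at B3LYP-D3(BJ)/def2-SVP in the gas phase stands at 88.9 kcal/mol above the minimum at the reactant end of the path; N1-C4 is 1.60 Å long (bond order 0.75), C3-C4 is 1.85 Å long (0.59), C6-N1 is 1.57 Å long (0.77). The blind forecast that the transition state would be central holds: judged by how far the bond changes have come, the transition state is central. Bond can be set against bond at this geometry. At the transition state, N1-C4 is further along than C3-C4, and at the transition state, C3-C4 and C6-N1 are about equally far along.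

How high is this saddle point? The calculation arrives at an 88.9 kcal/mol barrier in electronic energy above the minimum at the reactant end of the path at B3LYP-D3(BJ)/def2-SVP in the gas phase. Beside it stands a 90.1 kcal/mol barrier in electronic energy above the minimum at the reactant end of the path at ωB97M-V/def2-TZVP//B3LYP-D3(BJ)/def2-SVP in the gas phase. On the height of the climb, the blind forecast of 58.0 kcal/mol for the barrier in electronic energy above the minimum at the reactant end of the path at B3LYP-D3(BJ)/def2-SVP in the gas phase came out 30.9 kcal/mol too low.

Do the three bonds change together or one after the other? The path can be asked this bond by bond. N1-C4 reaches half of its change at 32% of the stretch of the path in which the bonds change; C3-C4 reaches half of its change at 43% of that stretch; C6-N1 reaches half of its change at 58% of that stretch. Along the path C6-N1 lags behind N1-C4. Regarding the sequence, the blind forecast that C3-C4 would change before N1-C4 along the path has the numbers leaning against it: they put N1-C4 ahead, though not by enough on every measure for a firm call.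

What remains to be read is the far edge of the stretch in which the bonds change, where the ring of four atoms can be inspected once more. 100% into the stretch of the path in which the bonds change, the electronic energy at B3LYP-D3(BJ)/def2-SVP in the gas phase stands at 52.0 kcal/mol above the minimum at the reactant end of the path; N1-C4 is 1.40 Å long (bond order 1.11), C3-C4 is 2.76 Å long (0.01), C6-N1 is 2.28 Å long (0.12). At 100% of that stretch the path is not yet at its end: the energy there lies 14.0 kcal/mol above the minimum at the product end of the path. The step as a whole carries a reaction energy of 38.0 kcal/mol in electronic energy between the minima at the two ends of the path at B3LYP-D3(BJ)/def2-SVP in the gas phase. What shape does the path take over its whole length? The blind forecast that the path would run in two stages does not hold: the path has a single stage.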